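`CNC(=O)[CH2:1][CH2:6][S@@:5](C)=[O:9]`

Both reacting carbons are methylene groups in the reactant: C1 stands next to the amide carbonyl, and C6 is bonded to the sulfinyl sulfur S5, as drawn in `CNC(=O)[CH2:1][CH2:6][S@@:5](C)=[O:9]>>CNC(=O)[CH:1]=[CH2:6].C[S:5][OH:9]`. The step drawn here, read from left to right, is a sulfoxide syn elimination. The sulfur S5 is a stereocentre and carries a methyl group, the oxygen O9 and the chain through C6. That chain runs over C1 to the amide carbonyl, and the amide nitrogen bears a methyl group and a hydrogen. H1 passes from C1 to O9: the C1-H1 bond breaks and the H1-O9 bond forms. The C6-S5 bond breaks as well, C1-C6 rises to a double bond, and S5-O9 drops to a single bond. Two molecules result. One is the methylamide of acrylic acid, with C6 as its methylene end. The other is methanesulfenic acid, in which S5 bears the methyl group and O9 carries the former H1. No structure was relaxed in a solvent model: each such model acts on the gas-phase geometries as they are; barriers are told in electronic energy, at B3LYP-D3(BJ)/def2-SVP; a barrier is counted from the reactant at its lowest located minimum. This step has a barrier of 26.7 kcal/mol in the gas phase and one of 27.0 kcal/mol in a conductor-like polarizable continuum model of toluene, and the shift is +0.3 kcal/mol. Looking at all 106 counted steps of this class, the same change of medium shifts the barrier by +1.1 kcal/mol in the median, and by +0.4 kcal/mol to +1.6 kcal/mol in eight of ten; this step belongs to those counted and lies below that span. With a further step of the class in view, the barrier in the gas phase plus 1.1 kcal/mol serves as the estimate of the one in the conductor-like model of toluene, plus or minus 0.7 kcal/mol (so far does the span reach from its median); the margin is on the shift alone, not on how true the continuum model is; more than half of the median shift is margin here (0.7 kcal/mol of 1.1 kcal/mol): the direction carries to a further step, the size much less so. Carried out on this step, the rule gives 26.7 kcal/mol plus 1.1 kcal/mol, that is 27.8 kcal/mol; in the conductor-like model of toluene the calculation finds 27.0 kcal/mol, and that leaves 0.8 kcal/mol, outside the margin; had nothing been added, only 0.3 kcal/mol would lie between the two: this step is served better without the rule. B3LYP-D3(BJ)/def2-SVP puts this step's gas-phase barrier too low: on the same geometries ωB97M-V/def2-TZVP gives 36.9 kcal/mol.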